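What did the forecaster have in front of it? Two drawn molecules, the product, the list of bonds that change, and the question. What did it lack? Every energy, every distance, every bond order. I start where it started.

I read the structures. Partner A is `N#CC[N:2]=[N+:7]=[N-:4]`, which bears N2, N4 and N7, and partner B is `[CH:3]#[C:1]SC`, which bears C1 and C3. Here is the whole reaction with its labels: `N#CC[N:2]=[N+:7]=[N-:4].CS[C:1]#[CH:3]>>CS[c:1]1[n:4][n:7][n:2](CC#N)[cH:3]1`. N2 carries the cyanomethyl group. N7 is the middle nitrogen and N4 the terminal one. C1 carries the methylthio group and C3 carries the hydrogen. N2-C3 forms. N4-C1 forms. That closes a five-membered ring with three nitrogens and two carbons.

Now the forecaster's reasoning, kept short. The forecaster reasoned that the cyano group pulls electron density out of the azide and makes it a better acceptor. The forecaster thought that the methylthio group gives density to the alkyne. It reasoned that these two effects complement each other and should bring the barrier down somewhat. The forecaster argued that both linear partners would still have to bend, and that this bending should keep the barrier from being small. For the geometry, the forecaster pictured C1 as the electrophilic carbon and mistook N4 for the nucleophilic end, which in an azide is the substituted nitrogen, here N2. It therefore expected the N4-C1 contact to be the tighter of the two, and it expected N2-C3 to be somewhat more open. The forecaster assumed that the alkyne would be only partly bent and the azide only partly folded. From that it concluded that the saddle point should be central.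

On to the calculation. I take the geometry before anything else. I ask about the bond at the substituted nitrogen. The optimised saddle point has an N2-C3 distance of 2.15 Å at the transition state. On that distance, the forecast of 2.28 Å for N2-C3 came out 0.13 Å too long, which counts as a hit. Next the bond at the sulfur-bearing carbon. There I find an N4-C1 distance of 2.28 Å. The forecast of 2.17 Å for N4-C1 came out 0.11 Å too short, which counts as a hit. But the guess that N4-C1 would be the tighter contact does not hold: N2-C3 is the shorter one.

Is this a true saddle point? The vibrational analysis shows a single imaginary frequency of 405i cm-1. Good. I move on.

How far have the bonds come? I need a definition before I quote anything: by bond order is meant the Wiberg bond order in the IAO basis, by charge the IAO charge, at B3LYP-D3(BJ)/def2-SVP. With that settled, the bond order of N2-C3 at the transition state, 0.29, and that of N4-C1, 0.26, are about the same. In terms of progress, the two forming bonds have made 22% of their change in bond order on average at the transition state. The measure of evenness is a synchronicity of 0.91 at the transition state. The old multiple bonds are still there to look at. The computed structure keeps C3-C1 with a bond order of 2.45 at the transition state and N7-N4 with a bond order of 2.19. As to where the saddle point lies on the path, the blind forecast that the transition state would be central does not hold: the saddle point is early.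

What does it cost to bend the two molecules? I need a convention for energies now: energies are given in enthalpy at ωB97M-V/def2-TZVP//B3LYP-D3(BJ)/def2-SVP in the gas phase, unless something else is named, and a barrier is counted from the complex of the two partners. The bending question has its own answer: the electronic distortion energy of partner B at B3LYP-D3(BJ)/def2-SVP in the gas phase, 7.6 kcal/mol, is smaller than that of partner A, 16.5 kcal/mol. Set against these costs stands an electronic interaction energy of -11.6 kcal/mol between the two distorted partners at the transition state at B3LYP-D3(BJ)/def2-SVP in the gas phase.

What lies at the other end of the path? The triazole `CSc1cn(CC#N)nn1` is reached with a reaction energy in enthalpy between the minima at the two ends of the path at ωB97M-V/def2-TZVP//B3LYP-D3(BJ)/def2-SVP in the gas phase that comes to -66.3 kcal/mol.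

One question is left, the height of the climb. Two values exist. I note one of them: a 12.4 kcal/mol barrier in electronic energy above the separated molecules at B3LYP-D3(BJ)/def2-SVP in the gas phase. The other one comes out as a 20.0 kcal/mol barrier in enthalpy above the complex of the two partners at ωB97M-V/def2-TZVP//B3LYP-D3(BJ)/def2-SVP in the gas phase. For this height, the blind forecast of 23.5 kcal/mol for the barrier in enthalpy above the complex of the two partners at ωB97M-V/def2-TZVP//B3LYP-D3(BJ)/def2-SVP in the gas phase came out 3.5 kcal/mol too high.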